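In the imine `[H]/N=[CH:4]/C`, C4 carries a methyl group, the hydrogen H4 and a double bond to a nitrogen that has one hydrogen of its own. In the other molecule, `O/[CH:9]=[N:7]/O`, C9 and N7 share a double bond and each bears a hydroxyl group, with one hydrogen on C9 as well. The reaction as drawn is `[H]/N=[CH:4]/C.O/[N:7]=[CH:9]/O>>[H]/N=[C:4](/C)[N:7](O)[CH2:9]O`. In this step a carbon-hydrogen bond forms, a carbon-nitrogen bond forms, a carbon-hydrogen bond breaks and a carbon-nitrogen double bond becomes a single bond; the steps of its class, steps that start from two molecules, taken from a public data set and computed anew, all share this pattern of bonds between the same elements. Of a structure only the changing bonds, and which of them have an atom in common, decide on membership; 9 non-hydrogen atoms is the largest member's size. The hydrogen H4 passes from one carbon to another: it starts on C4, the C4-H4 bond breaks, and the H4-C9 bond forms in the same step. N7 is the atom that links the two molecules. The C4-N7 bond forms, and C9-N7 drops to a single bond. At the saddle point the reacting atoms C4, H4, C9 and N7 form a ring of four atoms. In the product, `[H]/N=[C:4](/C)[N:7](O)[CH2:9]O`, the new bonds are C4-N7 and H4-C9: C4 now bears the methyl group, the imine nitrogen and N7, N7 is bound to two carbons and its hydroxyl group, and C9 bears two hydrogens, a hydroxyl group and N7. The geometries come from B3LYP-D3(BJ)/def2-SVP; the barriers, electronic energies in the gas phase, count from the separated molecules. 75.7 kcal/mol at B3LYP/def2-SVP, 70.3 kcal/mol at B3LYP-D3(BJ)/def2-SVP: this step's barrier moves by -5.4 kcal/mol between the two. The 32 steps of its class computed alike show -4.7 kcal/mol in the median for that change, eight of ten between -5.8 kcal/mol and -3.5 kcal/mol: this step lies inside that span. For a next step of this class computed alike, add the class's median to its barrier at B3LYP/def2-SVP and allow 1.2 kcal/mol either way for the barrier at B3LYP-D3(BJ)/def2-SVP: the sum lay that near in eight of ten or more of the steps counted. This step's own barriers, 75.7 kcal/mol at B3LYP/def2-SVP and 70.3 kcal/mol at B3LYP-D3(BJ)/def2-SVP, differ by 5.4 kcal/mol; once the median is added the distance is 0.7 kcal/mol (the sum: 71.0 kcal/mol): within the allowance. The 32 steps counted include this step.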